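`Br/[CH:1]=[CH:5]/[CH:7]=[CH2:4].CCC(=O)[C:6](C)=[CH2:9]`

A bromine atom on C1, and a methyl group and a propanoyl group on C6, are the substituents that stand on the reacting atoms of `Br/[CH:1]=[CH:5]/[CH:7]=[CH2:4].CCC(=O)[C:6](C)=[CH2:9]>>CCC(=O)[C@@:6]1(C)[CH2:4][CH:7]=[CH:5][C@H:1](Br)[CH2:9]1`. C4 and C9 are methylene ends that carry no substituent. In the chain of `[CH2:4]=[CH:7]/[CH:5]=[CH:1]/Br`, C1 and C4 are the two termini, with C5 and C7 between them; in `[CH2:9]=[C:6](C)C(=O)CC`, the carbonyl carbon of the propanoyl group stands next to C6. C4-C6 and C1-C9 are the two bonds that form, and a ring of six carbon atoms closes in the product. C6-C9 drops to a single bond, as do C4-C7 and C5-C1, while C7-C5 rises to a double bond. As drawn, from left to right, this step is a Diels-Alder reaction.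

The saddle point and the minima on both sides were optimised at B3LYP-D3(BJ)/def2-SVP, and each further level in this discussion is a single point on those geometries. At the saddle point the reacting atoms form a ring of six atoms, in an exo arrangement, with the propanoyl carbonyl group s-cis to the C6-C9 double bond. How high is the barrier at each level, what reaction energy accompanies it, and how far does each barrier lie from the one at the geometry's own level?

The setting, unless another is named: electronic energy, B3LYP-D3(BJ)/def2-SVP, the gas phase, with a barrier measured from the separated molecules. The calculation gives a barrier of 12.5 kcal/mol at B3LYP-D3(BJ)/def2-SVP in the gas phase, in electronic energy, above the separated molecules. From reactants to product, it arrives at a -44.7 kcal/mol reaction energy at B3LYP-D3(BJ)/def2-SVP in the gas phase, in electronic energy, between the separate, relaxed molecules of the two sides.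

The next change concerns the basis set and leaves the functional in place. On the same geometries the calculation brings a barrier of 12.1 kcal/mol at B3LYP-D3(BJ)/6-31G(d)//B3LYP-D3(BJ)/def2-SVP in the gas phase, in electronic energy, above the separated molecules. Its counterpart for the whole step is a -45.3 kcal/mol reaction energy at B3LYP-D3(BJ)/6-31G(d)//B3LYP-D3(BJ)/def2-SVP in the gas phase, in electronic energy, between the separate, relaxed molecules of the two sides. Going from B3LYP-D3(BJ)/def2-SVP to B3LYP-D3(BJ)/6-31G(d)//B3LYP-D3(BJ)/def2-SVP, in electronic energy in the gas phase, moves the barrier, counted from the separated molecules, by 0.4 kcal/mol: the two values count as about the same.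

Then the original basis set returns and the functional changes. On those geometries the calculation yields a barrier of 10.9 kcal/mol at PBE0-D3(BJ)/def2-SVP//B3LYP-D3(BJ)/def2-SVP in the gas phase, in electronic energy, above the separated molecules. The whole step comes to a -54.3 kcal/mol reaction energy at PBE0-D3(BJ)/def2-SVP//B3LYP-D3(BJ)/def2-SVP in the gas phase, in electronic energy, between the separate, relaxed molecules of the two sides. Going from B3LYP-D3(BJ)/def2-SVP to PBE0-D3(BJ)/def2-SVP//B3LYP-D3(BJ)/def2-SVP, in electronic energy in the gas phase, lowers the barrier, counted from the separated molecules, by 1.6 kcal/mol.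

Two levels remain, and they share one basis set. What do they give for this saddle point? The first of them delivers a barrier of 18.7 kcal/mol at M06-2X/def2-TZVP//B3LYP-D3(BJ)/def2-SVP in the gas phase, in electronic energy, above the separated molecules. For the whole step it delivers a -44.1 kcal/mol reaction energy at M06-2X/def2-TZVP//B3LYP-D3(BJ)/def2-SVP in the gas phase, in electronic energy, between the separate, relaxed molecules of the two sides. Going from B3LYP-D3(BJ)/def2-SVP to M06-2X/def2-TZVP//B3LYP-D3(BJ)/def2-SVP, in electronic energy in the gas phase, raises the barrier, counted from the separated molecules, by 6.2 kcal/mol. The second brings a barrier of 20.3 kcal/mol at ωB97X-D/def2-TZVP//B3LYP-D3(BJ)/def2-SVP in the gas phase, in electronic energy, above the separated molecules. Its value for the whole step is a -45.3 kcal/mol reaction energy at ωB97X-D/def2-TZVP//B3LYP-D3(BJ)/def2-SVP in the gas phase, in electronic energy, between the separate, relaxed molecules of the two sides. Going from B3LYP-D3(BJ)/def2-SVP to ωB97X-D/def2-TZVP//B3LYP-D3(BJ)/def2-SVP, in electronic energy in the gas phase, raises the barrier, counted from the separated molecules, by 7.8 kcal/mol.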